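Start with the groups around the reacting atoms in `F[C:8]F.C[C:9](C)=[CH:7]C1OCCO1>>C[C:9]1(C)[C:8](F)(F)[C@@H:7]1C1OCCO1`. C8 carries two fluorine atoms and nothing else. C9 carries two methyl groups. C7 carries one hydrogen and a bond to a ring carbon. That ring has five atoms, and its carbon next to the alkene stands between the two oxygens. What must change? Two bonds form, C8-C9 and C8-C7, and C9-C7 drops to a single bond.

As drawn, from left to right, this step is an addition of a singlet carbene to an alkene (cyclopropanation).

So how high is the barrier of this step? And when you quote it, which kind of energy do you mean, and from which zero do you count?

One convention before the numbers: unless something else is named, an energy here is an electronic energy at ωB97M-V/def2-TZVP on geometries from B3LYP-D3(BJ)/def2-SVP in the gas phase, and a barrier is counted from the separated molecules. Begin with the plain case: the calculation gives a barrier of 4.6 kcal/mol in electronic energy above the separated molecules at ωB97M-V/def2-TZVP//B3LYP-D3(BJ)/def2-SVP in the gas phase. What happens once vibrations enter? Zero-point energy brings a barrier of 5.7 kcal/mol in electronic energy with zero-point energy above the separated molecules at ωB97M-V/def2-TZVP//B3LYP-D3(BJ)/def2-SVP in the gas phase. Enthalpy is next, with a barrier of 5.1 kcal/mol in enthalpy above the separated molecules at ωB97M-V/def2-TZVP//B3LYP-D3(BJ)/def2-SVP in the gas phase. Then comes free energy, where the harmonic treatment yields a barrier of 18.5 kcal/mol in free energy (harmonic, 1 atm) above the separated molecules at ωB97M-V/def2-TZVP//B3LYP-D3(BJ)/def2-SVP in the gas phase.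

What about the soft vibrations? The treatment of low modes after Grimme gives each vibration an entropy between that of a harmonic oscillator and that of a free rotor, the softer the vibration the closer to the rotor, while zero-point energy and enthalpy stay harmonic. With that treatment you get a barrier of 18.3 kcal/mol in free energy (low modes after Grimme, 1 atm) above the separated molecules at ωB97M-V/def2-TZVP//B3LYP-D3(BJ)/def2-SVP in the gas phase.

Now turn to the standard state. The harmonic treatment here yields a barrier of 16.6 kcal/mol in free energy (harmonic, 1 M) above the separated molecules at ωB97M-V/def2-TZVP//B3LYP-D3(BJ)/def2-SVP in the gas phase. The Grimme treatment yields a barrier of 16.4 kcal/mol in free energy (low modes after Grimme, 1 M) above the separated molecules at ωB97M-V/def2-TZVP//B3LYP-D3(BJ)/def2-SVP in the gas phase.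

So far, every count has started from the separated molecules. Where else can you start? The same saddle point can be counted from the complex of the two partners, and then you find a barrier of 9.3 kcal/mol in electronic energy above the complex of the two partners at ωB97M-V/def2-TZVP//B3LYP-D3(BJ)/def2-SVP in the gas phase. In free energy, that zero gives a barrier of 12.0 kcal/mol in free energy (harmonic, 1 M) above the complex of the two partners at ωB97M-V/def2-TZVP//B3LYP-D3(BJ)/def2-SVP in the gas phase.

How far apart do the two zeros lie? Counted from the complex of the two partners the barrier in electronic energy at B3LYP-D3(BJ)/def2-SVP in the gas phase is 7.3 kcal/mol higher than counted from the separated molecules. One caution: in a basis of this size each partner borrows the other's basis functions once the two are close, which lowers the complex and the transition state by a few kcal/mol against the separated molecules (basis-set superposition).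

Where does the step lead? It ends at `CC1(C)[C@@H](C2OCCO2)C1(F)F`. The geometry level shows a -50.1 kcal/mol reaction energy in electronic energy between the minima at the two ends of the path at B3LYP-D3(BJ)/def2-SVP in the gas phase. The step has a -46.4 kcal/mol reaction energy in electronic energy between the minima at the two ends of the path at ωB97M-V/def2-TZVP//B3LYP-D3(BJ)/def2-SVP in the gas phase.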